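I begin with what the forecaster had in front of it. It saw the structures, the bonds that change, and what was asked. It saw no number of the calculation. I write the reaction down: `c1ccc(c2[n:6]cnc([C@](C)(O)c3ccc(cc3)OC)c21)C.C=C[CH2:1][Br:4]>>c1([C@](O)(C)c2nc[n+:6](c3c2cccc3C)[CH2:1]C=C)ccc(OC)cc1.[Br-:4]`

In kind, the step is a substitution of halide by a pyridine-type nitrogen.

I read the drawing. N6 is a ring nitrogen of the substrate and carries no formal charge there. C1 is the methylene carbon of the allyl bromide, bonded to Br4. N6-C1 forms. C1-Br4 breaks. Two neutral reactants give a cation and a bromide anion.

Now the forecaster's reasoning. It reasoned that charge would grow with only the attraction within the pair to pay for it. The forecaster thought the vinyl group would lower the barrier somewhat. It expected bromide to be a good leaving group. The forecaster reasoned that N6 would be a weak nucleophile. It argued that the second ring nitrogen would withdraw electron density. The forecaster thought the methyl group on the benzo ring would get in the way of the allyl carbon. That should raise the barrier and might keep the forming bond slightly long. The forecaster reasoned that bringing two molecules together would add an entropy penalty on top of the electronic barrier. It concluded that these terms would fix a single figure for the free energy barrier. The forecaster expected C1-Br4 to be greatly stretched beyond its normal length at the saddle point. It expected N6-C1 to be fairly advanced there.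

I turn to the calculation.

Both geometries and energies were obtained with OrbMol v2, a neural network potential.

For the energies, counting starts at the separated molecules, with gas-phase free energy (1 atm, 298 K, Grimme's treatment of low modes), except where stated.

I take the energy question now. The computation yields a barrier of 47.8 kcal/mol. The blind forecast of 36.0 kcal/mol for the barrier ended up 11.8 kcal/mol too low. The barrier rests on a single initial conformer.

I move to bonds and charges. For both, bond orders (Wiberg) and charges were taken from GFN2-xTB.

Charge comes next. The substrate has given up charge at the transition state, and the allyl bromide has taken up charge at the transition state.

Then the two changing bonds. The saddle point has an N6-C1 bond order of 0.44 at the saddle and a C1-Br4 bond order of 0.35.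

I go to the lengths, one bond at a time. For the breaking bond I set down a C1-Br4 distance of 1.96 Å in the path's first minimum and a C1-Br4 distance of 2.64 Å in the transition structure. The forecast of 2.50 Å for C1-Br4 ended up 0.14 Å too short.

One bond remains. For the forming bond I set down an N6-C1 distance of 1.48 Å at the end of the path and an N6-C1 distance of 1.91 Å in the transition state. The forecast of 2.02 Å for N6-C1 was 0.11 Å too long. The potential imitates ωB97M-V in def2-TZVPD.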